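Student: In `C1CC1[N+:9](=[CH2:3])[O-:2].O=C1OC[CH:6]=[CH:4]1>>O=C1OC[C@H:6]2[CH2:3][N:9](C3CC3)[O:2][C@@H:4]12`, which bonds have to be made and broken, and how high is the barrier?

Tutor: Two bonds have to be made, C3-C6 and O2-C4, and neither exists in the reactants. Nothing has to break outright. C3-N9 drops to a single bond, and C4-C6 drops to a single bond.

Let us walk through the atoms, so that you can find each one in the drawing. The first reactant, `[CH2:3]=[N+:9]([O-:2])C1CC1`, holds a chain of three atoms: the methylene carbon C3, double-bonded to N9, and O2, singly bonded to N9. N9 bears a formal positive charge and O2 a formal negative charge, and N9 also carries a cyclopropyl ring. The second reactant, `O=C1[CH:4]=[CH:6]CO1`, is a ring of five atoms: a carbonyl carbon, the ring oxygen, a methylene carbon and two alkene carbons. C4 is the alkene carbon joined to the carbonyl carbon, and C6 is the alkene carbon joined to the methylene carbon of that ring.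

Now lay the chain against the double bond. Its two ends, C3 and O2, each meet one alkene carbon: C3 bonds to C6, and O2 bonds to C4. In the product, `O=C1OC[C@H:6]2[CH2:3][N:9](C3CC3)[O:2][C@@H:4]12`, N9 carries C3, O2 and the cyclopropyl ring, and both formal charges are gone. C4 and C6 each keep one hydrogen and are drawn as stereocentres, and the ester group stays in place. The transition state of this step is endo, and at it the reacting atoms C3, C6, C4, O2 and N9 form a ring of five atoms. What remains is the height of the barrier.

Each number in a solvent rests on single points at the gas-phase geometries, in electronic energy at B3LYP-D3(BJ)/def2-SVP, and is set against the gas phase; the barrier is counted from the complex of the two partners; up to 0.5 kcal/mol counts as about the same. The calculation gives this step a barrier of 13.3 kcal/mol in the gas phase. The cyclopropyl ring on N9 is drawn intact on both sides of the arrow. Acetonitrile raises the barrier by 0.1 kcal/mol in the conductor-like model and lowers it by 0.3 kcal/mol in SMD: both count as about the same as in the gas phase. Toluene raises the barrier by 0.1 kcal/mol in the conductor-like model and leaves it unchanged to the tenth of a kcal/mol in SMD: both count as about the same as in the gas phase. Between the two solvents in the conductor-like model the barrier differs by 0.0 kcal/mol, which counts as about the same. Charges are IAO charges. The labelled atoms are the methylene carbon C3, N9 and O2 of the first reactant and the alkene carbons C4 and C6 of the second; at them C3-C6 and O2-C4 form, C3-N9 and C4-C6 drop to single bonds, and N9-O2 is drawn single on both sides. Signs aside, the labelled atoms bear 0.26 e less charge at the transition state than at the reactant end of the path. Of every 100 steps computed alike whose labelled atoms bear over 0.10 e less charge, signs aside, at the transition state, acetonitrile in the conductor-like model lowers the barrier in 31, leaves it about the same in 36 and raises it in 33: this step is one of the 36 with about the same barrier; in SMD acetonitrile leaves this step's barrier about the same.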